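`N#CC[N:6]=[N+:4]=[N-:3].CO[CH:8]=[CH2:7]`

For the two bonds that have to be made, N6-C8 and N3-C7, and for the two that drop to a single bond, N6-N4 and C8-C7, the labelled reaction is the place to start: `N#CC[N:6]=[N+:4]=[N-:3].CO[CH:8]=[CH2:7]>>CO[C@@H:8]1[N:6](CC#N)[N:4]=[N:3][CH2:7]1`. As drawn, from left to right, this step is a 1,3-dipolar cycloaddition of an azide to an alkene. The azide `N#CC[N:6]=[N+:4]=[N-:3]` is a short chain: a cyano group, a methylene carbon, and then three nitrogens in a row. N6 carries the methylene carbon and is doubly bonded to N4; N4 bears a formal positive charge and is doubly bonded to N3, the terminal nitrogen, which bears a formal negative charge. The alkene `[CH2:7]=[CH:8]OC` has two carbons joined by a double bond. C8 bears one hydrogen and the oxygen of a methoxy group; C7 is the unsubstituted methylene end, with two hydrogens. The pairing as drawn joins the substituted ends of the two molecules: N6, which bears the chain with the cyano group, is joined to C8, which bears the methoxy group, and the terminal N3 is joined to the methylene end C7. N6-C8 forms and N3-C7 forms, while N6-N4 drops to a single bond and C8-C7 drops to a single bond. N4-N3 is drawn as a double bond on both sides of the arrow. Nothing that joins two of these atoms breaks outright as drawn. At the saddle point the reacting atoms N6, N4, N3, C7 and C8 form a ring of five atoms. The product is a neutral five-membered ring of three adjacent nitrogens and two carbons, and the formal charges of the azide are gone from it. In it N6 bears the chain with the cyano group and has three single bonds, C7 is a ring methylene bonded to N3, and C8 is a stereocentre, drawn in one configuration, bearing the methoxy group and one hydrogen. In this class two molecules meet at the saddle point; level, geometries and harmonic frequencies: B3LYP-D3(BJ)/def2-SVP, gas phase; both barriers count from the separated molecules. The energy that vibrations keep at absolute zero, the zero-point energy, differs between starting point and saddle point: that difference is added. In electronic energy 10.4 kcal/mol, with zero-point energy 11.4 kcal/mol: this reaction's correction comes to +1.0 kcal/mol. Over 470 counted reactions of the class: a median of +1.1 kcal/mol, +0.9 kcal/mol to +1.4 kcal/mol for four in five. Adding 1.1 kcal/mol to the electronic barrier of each of these reactions gave the one with zero-point energy to within 0.3 kcal/mol in at least four cases in five: the margin to keep. 10.4 kcal/mol plus 1.1 kcal/mol makes 11.5 kcal/mol; computed: 11.4 kcal/mol; the gap, 0.1 kcal/mol, lies inside the margin. With the geometries unchanged, a better level, ωB97M-V/def2-TZVP, gives this step an electronic barrier of 17.4 kcal/mol.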